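Student: How high is the barrier for closing `C=C=CC=C=O` to `C=C1C2C(=O)C12`, and what does the transition state look like?

Tutor: The forecaster's first thought on seeing the structures was that the closure should be costly. Let me set out what is drawn, and then follow that reasoning. The labelled reaction is `C=[C:2]=[CH:5][CH:6]=[C:7]=O>>C=[C:2]1[CH:6]2[C:7](=O)[CH:5]12`. C2, C5, C6 and C7 make up a chain of four carbons. C6-C2 forms and C5-C7 forms, while C5 and C6 stay joined, so the product holds two three-membered rings that share a bond. No bond breaks.

The forecaster reasoned that two cumulated pi systems would be given up for a tight bicyclic skeleton. It expected the chain to have to fold and both cumulated ends to have to bend before much new bonding could be recovered. The forecaster concluded that the barrier should lie above that of an ordinary cycloaddition.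

On the two new bonds, the forecaster thought that they would differ. It reasoned that C7 should be electrophilic and easy to pyramidalize, and that C5 could take up radical or carbanion character as its end bends. The forecaster expected the C5-C7 contact to be the more advanced of the two and guessed the shorter distance for it. It thought that C2 would have to rehybridize from a linear centre, and that the C6-C2 contact should trail slightly and be the longer one. The forecaster judged that the product would lie above the reactant, and it inferred that the transition state should look like the product, with the skeleton almost in its bicyclic form.

Now to the calculation, geometry before energy. The saddle point it finds has C6-C2 at 1.74 Å and C5-C7 at 2.27 Å at the transition state, and the vibration that carries the molecule across has a single imaginary frequency of 479i cm-1. Within that vibration, C6-C2 makes up 94% of the stretching of the two forming bonds in the imaginary mode. For comparison, the closed product shows C6-C2 at 1.46 Å at the product end of the path and C5-C7 at 1.47 Å.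

How far has each bond come? A convention is needed here: by bond order is meant the Wiberg bond order in the IAO basis, by charge the IAO charge, at B3LYP-D3(BJ)/def2-SVP. With that settled, the bond order of C6-C2 at the transition state, 0.56, is larger than that of C5-C7, 0.22. In terms of progress, C6-C2 has made 53% of its change in bond order at the transition state, and C5-C7 has made 21% of its change in bond order. So the forecaster's guess that C5-C7 would be the shorter and more advanced contact does not hold. As for the sequence, along the path C5-C7 lags behind C6-C2, and along the path the bonds change in one stage.

The energies need a convention as well: the level is ωB97M-V/def2-TZVP//B3LYP-D3(BJ)/def2-SVP in the gas phase and the energies are given in electronic energy, unless something else is named; a barrier is counted from the minimum at the reactant end of the path. The calculation gives a barrier of 51.3 kcal/mol in electronic energy above the minimum at the reactant end of the path at ωB97M-V/def2-TZVP//B3LYP-D3(BJ)/def2-SVP in the gas phase. For the step as a whole it gives a reaction energy of 16.1 kcal/mol in electronic energy between the minima at the two ends of the path at ωB97M-V/def2-TZVP//B3LYP-D3(BJ)/def2-SVP in the gas phase.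

That leaves the verdicts, item by item. On the energy, the blind forecast of 45.0 kcal/mol for the barrier in electronic energy above the minimum at the reactant end of the path at ωB97M-V/def2-TZVP//B3LYP-D3(BJ)/def2-SVP in the gas phase came out 6.3 kcal/mol too low. On one new bond, the blind forecast of 2.15 Å for C6-C2 at the transition state came out 0.41 Å too long. On the other, the forecast of 2.05 Å for C5-C7 came out 0.22 Å too short. On the character of the saddle point, the blind forecast that the transition state would be late does not hold: the transition state is early.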